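The bonds to be made and broken are read off the reaction as drawn, `C=C/[CH:3]=[CH:4]\[CH:8]=[C:6](\C(F)(F)F)[CH2:5]C(=O)OC>>C=C[CH2:3]/[CH:4]=[CH:8]\[C:6](C(F)(F)F)=[CH:5]\C(=O)OC`: H5-C3 has to be made and H5-C5 has to be broken. As drawn, from left to right, this step is a [1,5]-sigmatropic hydrogen shift. The reactant is an open chain with three carbon-carbon double bonds in conjugation. Its vinyl group stands on C3, C3 is doubly bonded to C4, C4 is singly bonded to C8, and C8 is doubly bonded to C6. C6 carries the trifluoromethyl group and bears no hydrogen, and its single bond to C5 ends the conjugated run. C5 is a methylene carbon: it bears H5, a second hydrogen and the methyl ester group. C3, C4 and C8 each bear one hydrogen. As drawn, the vinyl group and C8 stand cis across the double bond between C3 and C4, and C4 and C5 stand cis across the double bond between C8 and C6. The bonds that change lie along the stretch running from C5 through C6, C8 and C4 to C3. C5-C6 rises to a double bond, and C8-C4 rises to a double bond. C6-C8 drops to a single bond, and C4-C3 drops to a single bond. In the product, C3 is a methylene carbon bearing the former H5, and it separates the vinyl group from the new double bond C8-C4, whose substituents C3 and C6 stand cis. C5 now bears one hydrogen and the ester group, and across its new double bond to C6 the ester group stands trans to C8. The geometries come from B3LYP-D3(BJ)/def2-SVP; the barriers, electronic energies in the gas phase, count from the reactant at its lowest located minimum. This step's barrier reads 45.0 kcal/mol at M06-2X/def2-TZVP and 44.5 kcal/mol at ωB97M-V/def2-TZVP, a move by -0.5 kcal/mol. The class's own record, 502 steps computed alike: a median move of +0.2 kcal/mol, eight of ten from -0.4 kcal/mol to +1.0 kcal/mol: this step lies under the lower end of that span. Between M06-2X/def2-TZVP and ωB97M-V/def2-TZVP the class's median move is small, +0.2 kcal/mol: on a next step of this class computed alike it is the allowance that counts: 0.8 kcal/mol around the barrier at M06-2X/def2-TZVP with the median added, as in eight of ten or more of these steps. This step's own sum, 45.2 kcal/mol, misses its barrier at ωB97M-V/def2-TZVP by 0.7 kcal/mol: within the allowance.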